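A: Start with the drawing, `C=[C:7]([N:9]=[O:8])/[C:1](N)=[CH:6]\N`. C7 carries a terminal methylene group and the nitroso group, whose nitrogen is N9 and whose oxygen is O8. C7 is joined to C1, which bears an amino group. C1 is doubly bonded to C6, and C6 bears the second amino group and one hydrogen.

B: And the product?

A: `C=[C:7]1[N+:9]([O-:8])=[C:1](N)[C@@H:6]1N`, a four-membered ring. Its members are C7, N9, C1 and C6. N9 has a formal positive charge, O8 a formal negative one.

B: So which bonds must change to get there?

A: C1-N9 forms and C7-C6 forms. C7-C1 breaks. On the drawing C1-C6 drops to a single bond, and N9-O8 drops to a single bond as well. In effect C7 moves from C1 to C6.

B: What would one expect from the structures alone?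

A: A forecaster who saw only the structures reasoned that the two amino groups make the C1-C6 double bond nucleophilic. It expected C1 to attack the nitroso nitrogen, so the contact between C1 and N9 should develop before the bond between C7 and C6.

B: And the shift of C7?

A: The forecaster thought that the shift is the costly part, since a carbon-carbon single bond has to be given up while a small ring closes. It expected the transition state to be late, with the old bond of C7 largely gone. The barrier should be high, in the forecaster's view. The forecaster concluded that the lead of the one bond would give a path in two stages through a single transition state.

B: Then follow the path. Conventions, please.

A: On the energies, what follows is electronic energy at B3LYP-D3(BJ)/def2-SVP in the gas phase wherever nothing else is named, with each barrier counted from the minimum at the reactant end of the path. Also, bond orders are Wiberg bond orders in the IAO basis.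

B: Where do the three bonds stand at the reactant end of the stretch?

A: In the calculation, at 1% of the stretch of the path in which the bonds change the electronic energy at B3LYP-D3(BJ)/def2-SVP in the gas phase is 16.2 kcal/mol above the minimum at the reactant end of the path, with C1-N9 at 2.17 Å (bond order 0.12), C7-C6 at 2.47 Å (0.00), C7-C1 at 1.48 Å (0.94).

B: Next I want the top of the climb. How high is it?

A: The path passes over a barrier of 63.7 kcal/mol in electronic energy above the minimum at the reactant end of the path at B3LYP-D3(BJ)/def2-SVP in the gas phase. A single point on the same geometry yields a barrier of 66.5 kcal/mol in electronic energy above the minimum at the reactant end of the path at ωB97M-V/def2-TZVP//B3LYP-D3(BJ)/def2-SVP in the gas phase.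

B: How does that compare with the estimate made beforehand?

A: On the height, the blind forecast of 42.0 kcal/mol for the barrier in electronic energy above the minimum at the reactant end of the path at B3LYP-D3(BJ)/def2-SVP in the gas phase lies 21.7 kcal/mol under the calculated value.

B: Where along the stretch does the top sit?

A: By the computed profile, the transition state lies at 55% of the stretch of the path in which the bonds change. The blind forecast that the transition state would be late does not hold: judged by how far the bond changes have come, the transition state is central.

B: Now look past the top, at the carbon that is changing partners. What do its old and new bonds look like there?

A: On the product side, at 74% of the stretch of the path in which the bonds change the electronic energy at B3LYP-D3(BJ)/def2-SVP in the gas phase is 50.2 kcal/mol above the minimum at the reactant end of the path, with C1-N9 at 1.39 Å (bond order 1.08), C7-C6 at 1.83 Å (0.69), C7-C1 at 1.70 Å (0.35).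

B: That leaves the sequence. Which of the two new bonds moves when?

A: For the carbon-nitrogen bond, C1-N9 reaches half of its change at 36% of the stretch of the path in which the bonds change. For the new carbon-carbon bond, C7-C6 reaches half of its change at 63% of that stretch.

B: And the bond that is given up?

A: Along the path C7-C6 and C7-C1 change together.

B: So what of the sequence that was foreseen?

A: The sequence: the blind forecast that C1-N9 would change before C7-C6 along the path holds: along the path C7-C6 lags behind C1-N9.

B: Is the path then split into parts?

A: As to its shape, the forecast that the path would run in two stages does not hold: along the path the bonds change in one stage.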